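`CC[CH:8]=[N+:2]=[N-:9].c1cc(C[C:7]#[CH:5])co1`

An ethyl group sits on the diazo carbon C8 and a methylene link to a furan ring sits on the alkyne carbon C7, while C5 carries a hydrogen: `CC[CH:8]=[N+:2]=[N-:9].c1cc(C[C:7]#[CH:5])co1>>CC[C@@H:8]1[N:2]=[N:9][CH:5]=[C:7]1Cc1ccoc1`. The step drawn here, read from left to right, is a 1,3-dipolar cycloaddition of a diazo compound to an alkyne. Two bonds form, C8-C7 and N9-C5, and they close a five-membered ring. C8-N2 drops to a single bond, and the triple bond C7-C5 becomes a ring double bond.

The forecaster reasoned that trading two pi bonds for two sigma bonds and closing a ring should make the step strongly downhill. The forecaster judged that the saturated ring carbon bearing the ethyl group would temper that release somewhat. The forecaster pictured the diazo compound as a fairly nucleophilic partner whose carbon end the ethyl group would enrich. It reasoned that the group on C7 would act as a plain alkyl substituent and leave the alkyne weakly activated. The electronic match should therefore be mediocre. The two substituents at the new C8-C7 contact were also expected to add some cost at the transition state.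

For the energies, what follows is electronic energy at ωB97M-V/def2-TZVP on geometries from B3LYP-D3(BJ)/def2-SVP in the gas phase, with each barrier counted from the separated molecules, wherever nothing else is named. The climb to the saddle point comes out as a 12.8 kcal/mol barrier in electronic energy above the separated molecules at ωB97M-V/def2-TZVP//B3LYP-D3(BJ)/def2-SVP in the gas phase. As for the height of this climb, the blind forecast of 14.0 kcal/mol for the barrier in electronic energy above the separated molecules at ωB97M-V/def2-TZVP//B3LYP-D3(BJ)/def2-SVP in the gas phase was 1.2 kcal/mol too high, which counts as a hit. Zero-point energy brings a 14.1 kcal/mol barrier in electronic energy with zero-point energy above the separated molecules at ωB97M-V/def2-TZVP//B3LYP-D3(BJ)/def2-SVP in the gas phase. The next kind of energy yields a 13.5 kcal/mol barrier in enthalpy above the separated molecules at ωB97M-V/def2-TZVP//B3LYP-D3(BJ)/def2-SVP in the gas phase. The harmonic vibrations then give a 27.6 kcal/mol barrier in free energy (harmonic, 1 atm) above the separated molecules at ωB97M-V/def2-TZVP//B3LYP-D3(BJ)/def2-SVP in the gas phase.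

The treatment of low modes after Grimme places each vibration's entropy between that of a harmonic oscillator and that of a free rotor, closer to the rotor the softer the vibration, while zero-point energy and enthalpy stay harmonic. This treatment gives a 27.9 kcal/mol barrier in free energy (low modes after Grimme, 1 atm) above the separated molecules at ωB97M-V/def2-TZVP//B3LYP-D3(BJ)/def2-SVP in the gas phase. A change of standard state leads to a 25.7 kcal/mol barrier in free energy (harmonic, 1 M) above the separated molecules at ωB97M-V/def2-TZVP//B3LYP-D3(BJ)/def2-SVP in the gas phase. With both changes in place, the calculation has a 26.0 kcal/mol barrier in free energy (low modes after Grimme, 1 M) above the separated molecules at ωB97M-V/def2-TZVP//B3LYP-D3(BJ)/def2-SVP in the gas phase.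

The count can also start at the minimum where the two partners already lie together, and that zero yields a 17.7 kcal/mol barrier in electronic energy above the complex of the two partners at ωB97M-V/def2-TZVP//B3LYP-D3(BJ)/def2-SVP in the gas phase. From the same zero, the low-mode treatment brings a 20.1 kcal/mol barrier in free energy (low modes after Grimme, 1 atm) above the complex of the two partners at ωB97M-V/def2-TZVP//B3LYP-D3(BJ)/def2-SVP in the gas phase. Counted from the complex of the two partners the barrier in electronic energy at B3LYP-D3(BJ)/def2-SVP in the gas phase is 6.4 kcal/mol higher than counted from the separated molecules. One caution: in a basis of this size each partner borrows the other's basis functions once the two are close, which lowers the complex and the transition state by a few kcal/mol against the separated molecules (basis-set superposition).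

The step leads to a reaction energy of -60.4 kcal/mol in electronic energy between the separate, relaxed molecules of the two sides at ωB97M-V/def2-TZVP//B3LYP-D3(BJ)/def2-SVP in the gas phase. The blind forecast of -36.0 kcal/mol for the reaction energy in electronic energy between the separate, relaxed molecules of the two sides at ωB97M-V/def2-TZVP//B3LYP-D3(BJ)/def2-SVP in the gas phase was 24.4 kcal/mol too high. The path itself spans a reaction energy of -55.6 kcal/mol in electronic energy between the minima at the two ends of the path at ωB97M-V/def2-TZVP//B3LYP-D3(BJ)/def2-SVP in the gas phase. The geometry method yields a reaction energy of -52.2 kcal/mol in electronic energy between the minima at the two ends of the path at B3LYP-D3(BJ)/def2-SVP in the gas phase.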